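`[NH2:3][CH2:9][OH:8].[H]/[N:5]=[N:6]/N=C`

Let us stay at the board a moment and begin where the forecaster began. The forecaster pictured a transfer of two groups around a closed loop of reacting atoms. It reasoned that the lone pair on N3 would push toward C9 while the hydroxyl group departs. The forecaster thought that the departing oxygen would then carry negative polarisation and could attack N6. In the forecaster's view the neighbouring methyleneamino group could take up electron density, and it argued that the proton should go to N5 and the oxygen to N6. Against this, the forecaster judged the new oxygen-nitrogen bond to be intrinsically weak. It thought the carbon-oxygen bond to be strong, and it assumed that the heavy-atom motion would decide the cost. From this the forecaster inferred its figure for the barrier. For the geometry, the forecaster expected the bond from carbon to oxygen to be stretched and the bond from oxygen to nitrogen to be still long, both by the same guessed length. The forecaster concluded that making and breaking would be equally advanced, with the hydrogen about midway, and that the transition state should be central.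

Now we draw what the structures themselves say. To fix the names, partner A is `[NH2:3][CH2:9][OH:8]`, which bears N3, H3, O8 and C9, and partner B is `[H]/[N:5]=[N:6]/N=C`, which bears N5 and N6. The whole change is `[NH2:3][CH2:9][OH:8].[H]/[N:5]=[N:6]/N=C>>[NH:3]=[CH2:9].C=N[N:6]([NH2:5])[OH:8]`. H3 leaves N3 and goes to N5; the hydroxyl oxygen O8 leaves C9 and goes to N6. At the transition state the reacting atoms form a ring of six atoms. The two products are `C=N` and `C=NN(N)O`.

We go round the ring bond by bond, beginning with the hydrogen. The optimised saddle point has N3-H3 measuring 1.48 Å at the transition state and H3-N5 measuring 1.15 Å. For reference, the path starts with N3-H3 measuring 1.02 Å at the reactant end of the path, and it ends with H3-N5 measuring 1.03 Å at the product end of the path.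

Next the oxygen, on its carbon side. We start from C9-O8 measuring 1.43 Å at the reactant end of the path. At the saddle point the calculation finds C9-O8 measuring 2.08 Å at the transition state. On this length, the forecast of 1.95 Å for C9-O8 came out 0.13 Å too short, which counts as a hit.

Then the nitrogen side of the same oxygen. Here the computed geometry shows O8-N6 measuring 2.20 Å. The forecast of 1.95 Å for O8-N6 came out 0.25 Å too short. The finished bond appears as O8-N6 measuring 1.48 Å at the product end of the path.

What does this geometry cost? A word on conventions: barriers are counted from the complex of the two partners; unless something else is named they are given in electronic energy, in the gas phase, at M06-2X/def2-TZVP//B3LYP-D3(BJ)/def2-SVP. Splitting the saddle point into its two partners, we see that the electronic distortion energy of partner A at B3LYP-D3(BJ)/def2-SVP in the gas phase, 96.7 kcal/mol, is larger than that of partner B, 5.9 kcal/mol. Set against that stands an electronic interaction energy of -56.2 kcal/mol between the two distorted partners at the transition state at B3LYP-D3(BJ)/def2-SVP in the gas phase. The climb itself comes out as a barrier of 67.2 kcal/mol in electronic energy above the complex of the two partners at M06-2X/def2-TZVP//B3LYP-D3(BJ)/def2-SVP in the gas phase. As for the height, the blind forecast of 40.0 kcal/mol for the barrier in electronic energy above the complex of the two partners at M06-2X/def2-TZVP//B3LYP-D3(BJ)/def2-SVP in the gas phase came out 27.2 kcal/mol too low. Across the whole step we have a reaction energy in electronic energy between the minima at the two ends of the path at M06-2X/def2-TZVP//B3LYP-D3(BJ)/def2-SVP in the gas phase that comes to 35.5 kcal/mol.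

Lastly, how far has each bond come at the top? For the bookkeeping, the charges are IAO charges and the bond orders are of Wiberg's kind, in the IAO basis, at B3LYP-D3(BJ)/def2-SVP. On the hydrogen, N3-H3 has made 73% of its change in bond order at the transition state, and H3-N5 has made 71% of its change in bond order. On the oxygen, C9-O8 has made 68% of its change in bond order, while O8-N6 has made 30% of its change in bond order. Against the forecaster's guess of equal progress with the hydrogen about midway, breaking is ahead of making at the oxygen, and the hydrogen lies nearer N5. Over the ring, on average the four forming and breaking bonds stand at 61% of their change in bond order. Where the saddle point lies on the path: the blind forecast that the transition state would be central does not hold: the saddle point is late.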